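Bonds to make and break, read off `n1c(csc1NC(c1ccc(cc1)-[c:9]1[n:5][n:10][c:2]([n:6][n:11]1)C)=O)C1CN(CC)CCC=1.[CH:1](=[CH2:8])OC>>[C@@:2]12(C)[N:6]=[N:11][C@:9]([N:5]=[N:10]2)([CH2:8][C@@H:1]1OC)c1ccc(cc1)C(Nc1scc(C2=CCCN(CC)C2)n1)=O`: C9-C8 and C2-C1 form, and no bond breaks outright. C8-C1 falls to a single bond. N11-N6 and N10-N5 rise to double bonds, while C9-N11, C9-N5, N6-C2 and C2-N10 drop to single bonds. As drawn, the step is a cycloaddition of an alkene to a tetrazine, as far as the bicycle that still holds nitrogen.

Now the groups on the reacting atoms: C2 carries a methyl group, C9 a benzene ring, C1 the methoxy group, and C8 is the methylene end of the methyl vinyl ether.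

Open questions for my notes: do the two new bonds come out alike at the saddle point, or has one of them come further? How far have the ring bonds changed there? Which partner gives up charge? How high is the barrier, and where does the step finish? The neural network potential OrbMol v2 produced both geometries and energies. The potential approximates ωB97M-V/def2-TZVPD. A small network taught on like steps at the potential's target DFT level corrected both geometries and energies.

Geometry comes first. C9-C8 at the saddle, 2.00 Å, is shorter than C2-C1, 2.21 Å. For comparison, the product has C9-C8 of length 1.55 Å at the product end and a C2-C1 distance of 1.56 Å in the path's last minimum.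

Next, the bonding. GFN2-xTB gave charges and Wiberg bond orders. The saddle point shows C9-C8 with a bond order of 0.40 in the transition state and C2-C1 with a bond order of 0.25. The alkene part shows C8-C1 with a bond order of 1.44. Around the ring, C9 carries C9-N11 with a bond order of 1.18 and C9-N5 with a bond order of 1.19. C2 carries N6-C2 with a bond order of 1.24 and C2-N10 with a bond order of 1.25. Between the nitrogens sit N11-N6 with a bond order of 1.56 and N10-N5 with a bond order of 1.54.

On the charge question, the methyl vinyl ether has given up electron density at the transition state. On the other side, the substrate has taken up electron density at the transition state.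

Energies close these notes. For what follows, energies are gas-phase electronic energy, measured from the partners' complex. The climb comes out as a barrier of 21.7 kcal/mol. The balance of the step is a -10.3 kcal/mol reaction energy from start to end of the path. Only one starting arrangement and conformer of the partners was followed.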